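`COc1ccc([C:5](=[O:2])[CH:6]=[C:1]=[O:3])cc1.C[CH:7]=[O:10]`

Look at what sits around the reacting atoms. C5 carries the methoxyphenyl group and the carbonyl oxygen O2. Next to it stands the CH carbon C6, joined to the ketene carbon C1 with its oxygen O3. In the other molecule, C7 carries a methyl group and a hydrogen and is double-bonded to O10. Here is the step as drawn: `COc1ccc([C:5](=[O:2])[CH:6]=[C:1]=[O:3])cc1.C[CH:7]=[O:10]>>COc1ccc([C:5]2=[CH:6][C:1](=[O:3])[O:10][C@H:7](C)[O:2]2)cc1`. The step drawn here, read from left to right, is a [4+2] cycloaddition of an alpha-oxoketene with a carbonyl compound to a 1,3-dioxin-4-one. Two bonds form, O2-C7 and C1-O10. The product holds a six-membered ring. C5-C6 rises to a double bond, and O2-C5, C6-C1 and C7-O10 each drop to a single bond.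

What might you reason from the structures alone? The forecaster reasoned that C1 should be strongly electrophilic and that O2 should be nucleophilic toward C7. The forecaster judged that the methoxyphenyl group on C5 should have a small net effect. The forecaster reasoned that such reactive cumulenes should add readily to carbonyl partners. The forecaster reasoned that two pi bonds would be traded for two strong carbon-oxygen sigma bonds. It expected relief of the cumulene to help and lost aryl conjugation to temper the release, but it was mistaken about that loss, since the aryl ring stays conjugated in the product, now with the C5-C6 double bond. It expected a clearly downhill step.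

Now to the numbers. Barriers are counted from the separated molecules; unless something else is named they are given in electronic energy, in the gas phase, at ωB97M-V/def2-TZVP//B3LYP-D3(BJ)/def2-SVP. How high is the climb? The calculation arrives at a barrier of 2.7 kcal/mol in electronic energy above the separated molecules at ωB97M-V/def2-TZVP//B3LYP-D3(BJ)/def2-SVP in the gas phase. Turning to the height of this saddle point, the blind forecast of 13.0 kcal/mol for the barrier in electronic energy above the separated molecules at ωB97M-V/def2-TZVP//B3LYP-D3(BJ)/def2-SVP in the gas phase lies 10.3 kcal/mol over the calculated value.

Zero-point energy is the vibrational energy a molecule keeps even in its lowest state. Include it and you arrive at a barrier of 4.5 kcal/mol in electronic energy with zero-point energy above the separated molecules at ωB97M-V/def2-TZVP//B3LYP-D3(BJ)/def2-SVP in the gas phase. Enthalpy comes next, with a barrier of 3.9 kcal/mol in enthalpy above the separated molecules at ωB97M-V/def2-TZVP//B3LYP-D3(BJ)/def2-SVP in the gas phase. What about free energy? The harmonic treatment brings a barrier of 16.9 kcal/mol in free energy (harmonic, 1 atm) above the separated molecules at ωB97M-V/def2-TZVP//B3LYP-D3(BJ)/def2-SVP in the gas phase. Handle the low modes after Grimme and you get a barrier of 17.4 kcal/mol in free energy (low modes after Grimme, 1 atm) above the separated molecules at ωB97M-V/def2-TZVP//B3LYP-D3(BJ)/def2-SVP in the gas phase. Now change the standard state: the harmonic treatment gives a barrier of 15.0 kcal/mol in free energy (harmonic, 1 M) above the separated molecules at ωB97M-V/def2-TZVP//B3LYP-D3(BJ)/def2-SVP in the gas phase. The Grimme treatment then gives a barrier of 15.5 kcal/mol in free energy (low modes after Grimme, 1 M) above the separated molecules at ωB97M-V/def2-TZVP//B3LYP-D3(BJ)/def2-SVP in the gas phase.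

From where have you been counting? From the separated molecules. Take the complex of the two partners as your zero and you meet a barrier of 8.4 kcal/mol in electronic energy above the complex of the two partners at ωB97M-V/def2-TZVP//B3LYP-D3(BJ)/def2-SVP in the gas phase. That zero also carries a barrier of 10.9 kcal/mol in free energy (low modes after Grimme, 1 M) above the complex of the two partners at ωB97M-V/def2-TZVP//B3LYP-D3(BJ)/def2-SVP in the gas phase.

Where does the step lead? The path ends with a reaction energy of -27.1 kcal/mol in electronic energy between the minima at the two ends of the path at ωB97M-V/def2-TZVP//B3LYP-D3(BJ)/def2-SVP in the gas phase. The same two ends show a reaction energy of -27.0 kcal/mol in electronic energy between the minima at the two ends of the path at B3LYP-D3(BJ)/def2-SVP in the gas phase. The two sides give a reaction energy of -32.8 kcal/mol in electronic energy between the separate, relaxed molecules of the two sides at ωB97M-V/def2-TZVP//B3LYP-D3(BJ)/def2-SVP in the gas phase. The blind forecast of -27.0 kcal/mol for the reaction energy in electronic energy between the separate, relaxed molecules of the two sides at ωB97M-V/def2-TZVP//B3LYP-D3(BJ)/def2-SVP in the gas phase lies 5.8 kcal/mol over the calculated value.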